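`C[S:6][O:4][C@@H:9](c1ccc(F)cc1)[C:3]#[CH:8]`

Five atoms make up the ring in which the bonds change: S6, O4, C9, C3 and C8. In the reactant `[CH:8]#[C:3][C@@H:9]([O:4][S:6]C)c1ccc(F)cc1`, the sulfur S6 carries a methyl group and is bonded to O4. O4 is bonded to C9, which carries the fluorophenyl group and a hydrogen. C9 is joined to C3, and C3 is joined to the terminal carbon C8 by a triple bond. The ring closes when C8-S6 forms, and C9-O4 breaks in the same step. In the product `C[S@@:6](=[O:4])[CH:8]=[C:3]=[CH:9]c1ccc(F)cc1`, C3-C9 and O4-S6 are drawn as double bonds, and C8-C3, a triple bond in the reactant, is also drawn as a double bond. The three carbons C8, C3 and C9 thus form an allene unit, with S6 attached at C8. The step drawn here, read from left to right, is a [2,3]-sigmatropic rearrangement of a propargylic sulfenate to an allenyl sulfoxide. How high does the saddle point between these two structures lie? And what happens to that height when the structures stay fixed and the method used for their energies changes? Throughout, barriers are counted from the reactant at its lowest located minimum; unless something else is named they are given in electronic energy, in the gas phase, at ωB97M-V/def2-TZVP//B3LYP-D3(BJ)/def2-SVP. For this step the calculation gives a barrier of 22.3 kcal/mol in electronic energy above the reactant at its lowest located minimum at ωB97M-V/def2-TZVP//B3LYP-D3(BJ)/def2-SVP in the gas phase. In the next comparison the geometries stay as they are, and only the method that evaluates their energies changes. The barrier in electronic energy above the reactant at its lowest located minimum in the gas phase, always with the saddle point and the minima on both sides as optimised at B3LYP-D3(BJ)/def2-SVP, comes to 18.3 kcal/mol at B3LYP-D3(BJ)/def2-SVP, 16.9 kcal/mol at B3LYP/6-31G(d), 16.9 kcal/mol at B3LYP-D3(BJ)/6-31G(d), 26.9 kcal/mol at M06-2X/6-31G(d) and 22.3 kcal/mol at ωB97M-V/def2-TZVP. Three of these numbers can also be read against the level at which the geometries were optimised. Turning to the first of them, in electronic energy in the gas phase, the change from B3LYP-D3(BJ)/def2-SVP to B3LYP/6-31G(d)//B3LYP-D3(BJ)/def2-SVP lowers the barrier, counted from the reactant at its lowest located minimum, by 1.4 kcal/mol. For the second, in electronic energy in the gas phase, the change from B3LYP-D3(BJ)/def2-SVP to B3LYP-D3(BJ)/6-31G(d)//B3LYP-D3(BJ)/def2-SVP lowers the barrier, counted from the reactant at its lowest located minimum, by 1.4 kcal/mol. For the third, in electronic energy in the gas phase, the change from B3LYP-D3(BJ)/def2-SVP to M06-2X/6-31G(d)//B3LYP-D3(BJ)/def2-SVP raises the barrier, counted from the reactant at its lowest located minimum, by 8.6 kcal/mol.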